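Given `[CH2-:5][N+:9]#[C:3]C` and `FC(F)(F)[C:1]1=[CH:4]CCCC1`, can the calculation tell you which way round these two molecules join?

Start by reading the structures. In the open-chain molecule, C3 carries the methyl group and a triple bond to N9, and N9 is joined to the methylene end, C5. You see a formal positive charge on N9 and a formal negative charge on C5. The other molecule is a six-membered ring with one double bond, between C1 and C4. C1 bears the trifluoromethyl group; C4 bears one hydrogen.

What has to happen? C3 and C5 both need a new partner, and the ring double bond offers two carbons. That leaves you two ways to pair them. One pairing is `C[C:3]#[N+:9][CH2-:5].FC(F)(F)[C:1]1=[CH:4]CCCC1>>C[C:3]1=[N:9][CH2:5][C@H:4]2CCCC[C@@:1]12C(F)(F)F`. There C3-C1 forms and C5-C4 forms. The other pairing is `C[C:3]#[N+:9][CH2-:5].FC(F)(F)[C:1]1=[CH:4]CCCC1>>C[C:3]1=[N:9][CH2:5][C@:1]2(C(F)(F)F)CCCC[C@H:4]12`. There C3-C4 forms and C5-C1 forms. On both paths C1-C4 drops to a single bond and C3-N9 drops to a double bond. Each product holds a new five-membered ring fused to the six-membered ring. The trifluoromethyl group stays on C1 throughout. What differs is its new neighbour: on one path C1 is bonded to C3, on the other to C5.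

That gives you three questions. How far have the new bonds come at each transition state? How high is each barrier? And what tells the two transition states apart?

Before we walk along the paths, one word on terms: the bond orders are of Wiberg's kind, in the IAO basis and the charges are IAO charges, at B3LYP-D3(BJ)/def2-SVP.

Take the pairing of C3 with C1. Its saddle point shows 2.39 Å for C3-C1 and 2.48 Å for C5-C4 at the transition state of the trifluoromethyl-bearing carbon at substituted carbon path. Now take the pairing of C3 with C4, where the saddle point shows 2.36 Å for C3-C4 and 2.55 Å for C5-C1 at the transition state of the trifluoromethyl-bearing carbon at unsubstituted carbon path. That puts four distances in front of you.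

Now the energy: how high does each path go from the common zero? Unless the sentence names something else, read every energy as electronic energy at ωB97M-V/def2-TZVP on geometries from B3LYP-D3(BJ)/def2-SVP in the gas phase and every barrier as measured from the separated molecules. With that settled, the barrier in electronic energy above the separated molecules at ωB97M-V/def2-TZVP//B3LYP-D3(BJ)/def2-SVP in the gas phase on the trifluoromethyl-bearing carbon at substituted carbon path, 5.9 kcal/mol, and that on the trifluoromethyl-bearing carbon at unsubstituted carbon path, 6.5 kcal/mol, are about the same. Put as one gap, the barrier in electronic energy above the separated molecules at ωB97M-V/def2-TZVP//B3LYP-D3(BJ)/def2-SVP in the gas phase of the trifluoromethyl-bearing carbon at unsubstituted carbon path and that of the trifluoromethyl-bearing carbon at substituted carbon path lie 0.6 kcal/mol apart, which counts as about the same. Back to the opening question, then: which way round? The trifluoromethyl-bearing carbon at substituted carbon path and the trifluoromethyl-bearing carbon at unsubstituted carbon path lie too close to name a winner.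

What about the product side of each path? The reaction energy in electronic energy between the separate, relaxed molecules of the two sides at ωB97M-V/def2-TZVP//B3LYP-D3(BJ)/def2-SVP in the gas phase on the trifluoromethyl-bearing carbon at substituted carbon path, -75.7 kcal/mol, and that on the trifluoromethyl-bearing carbon at unsubstituted carbon path, -76.7 kcal/mol, are about the same.

Now the transition states themselves. Has one new bond come further than its partner on either path? C5-C4 and C3-C1 are about equally far along at the transition state of the trifluoromethyl-bearing carbon at substituted carbon path, and at the transition state of the trifluoromethyl-bearing carbon at unsubstituted carbon path, C3-C4 and C5-C1 are about equally far along. Where along the path do these saddle points stand? The transition state is early in both paths.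

Next, where does the charge sit? The two paths are about the same in the charge on C3 and the charge on C5, all at the transition state. Look then at the two ring carbons of the old double bond. With C3 bonding to C1, the saddle point carries -0.08 e on C1 at the transition state of the trifluoromethyl-bearing carbon at substituted carbon path and -0.16 e on C4. With C3 bonding to C4, the saddle point carries -0.11 e on C1 at the transition state of the trifluoromethyl-bearing carbon at unsubstituted carbon path and -0.14 e on C4.

Finally, set beside the barriers you have already seen, the barrier in electronic energy above the separated molecules at B3LYP-D3(BJ)/def2-SVP in the gas phase on the trifluoromethyl-bearing carbon at substituted carbon path, 2.4 kcal/mol, and that on the trifluoromethyl-bearing carbon at unsubstituted carbon path, 3.2 kcal/mol, are about the same.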